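`C=C[N:4]=[N+:6]=[N-:9].Fc1ccccc1[C:3]#[CH:2]>>C=C[n:4]1[n:6][n:9][c:3](-c2ccccc2F)[cH:2]1`

`C=C[N:4]=[N+:6]=[N-:9].c1coc([C:3]#[CH:2])n1>>C=C[n:4]1[n:6][n:9][c:3](-c2ncco2)[cH:2]1`

As drawn, from left to right, either reaction is a 1,3-dipolar cycloaddition of an azide to an alkyne.

The 2-fluorophenyl member and the oxazol-2-yl member share one azide: a vinyl group stands on N4, the end of the chain N4, N6, N9, in which N6 carries a formal positive charge and N9 a formal negative one. Each alkyne is terminal: C2 bears a hydrogen, and C3 bears the group that varies. In both reactions two bonds form, N4-C2 and N9-C3, and none breaks as drawn; the triple bond C2-C3 of the alkyne ends as a bond of the new ring. That ring runs N4, N6, N9, C3, C2 and back to N4. The group that differs sits directly on C3, an atom that gains a bond. In the 2-fluorophenyl member it is a benzene ring whose fluorine stands on the ring carbon next to the one bonded to C3. In the oxazol-2-yl member it is an oxazole ring, joined through its carbon between oxygen and nitrogen. The oxazole ring has five atoms: three carbons, one oxygen and one nitrogen. Each product is a triazole with the vinyl group on N4, a hydrogen on C2 and the varied group on C3.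

One set of geometries, from the gas phase, serves both media; for either member a barrier is the height above the separated molecules; which barrier is the lower is said only for gaps over 1.0 kcal/mol; the numbers compared are electronic energies at B3LYP-D3(BJ)/def2-SVP. The 2-fluorophenyl member comes to a barrier of 15.5 kcal/mol in the gas phase, the oxazol-2-yl member to one of 14.4 kcal/mol; between the two lies a gap of 1.1 kcal/mol, the oxazol-2-yl member being the lower. The 2-fluorophenyl member's barrier stands at 16.2 kcal/mol and the oxazol-2-yl member's at 14.8 kcal/mol in a conductor-like polarizable continuum model of toluene: the oxazol-2-yl member has the lower barrier, by 1.4 kcal/mol. Between the gas phase and the conductor-like model of toluene the two barriers move by +0.7 kcal/mol (the 2-fluorophenyl member) and +0.4 kcal/mol (the oxazol-2-yl member); taken as the oxazol-2-yl member's barrier less the 2-fluorophenyl member's, the gap is -1.1 kcal/mol in the gas phase and -1.4 kcal/mol in the conductor-like model of toluene, a move of 0.3 kcal/mol. Taking the counted pairs of the class together, 420 pairs of 327 reactions, a barrier's move has a median size of 1.2 kcal/mol, a gap's move one of 0.2 kcal/mol, and eight of ten gaps move by no more than 0.5 kcal/mol; of the 226 pairs whose gap is called in the gas phase, the order in the conductor-like model of toluene is the same in 201, the reverse in none and too close to call in 25; the count takes in this pair too. As for a further pair of this class, the gap in the gas phase stands for the gap in the conductor-like model of toluene, give or take 0.5 kcal/mol in eight cases of ten; a barrier by itself moves by 1.2 kcal/mol in the median, at least twice as far as a gap (0.2 kcal/mol); these numbers are on the change of medium alone, not on how true the continuum model is. This pair's gap moves by 0.3 kcal/mol, within the allowance of 0.5 kcal/mol; the oxazol-2-yl member has the lower barrier in the gas phase and in the conductor-like model of toluene alike: the order holds.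

How often such an estimate holds was counted on some computed cases of the class; for further cases it may hold less often.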